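What the forecaster could see: the two structures, the bonds that change, the level and the medium. What it could not see: any number from the calculation. Notes to self, starting from the same position.

The step as drawn: `COCC[S:8][O:2][CH2:7][C:6]#[CH:4]>>COCC[S@@:8]([CH:4]=[C:6]=[CH2:7])=[O:2]`.

As drawn, from left to right, this step is a [2,3]-sigmatropic rearrangement of a propargylic sulfenate to an allenyl sulfoxide.

Left side first. S8 carries the methoxyethyl chain and O2. O2 is joined to C7, C7 to C6, and C6 is triple-bonded to the terminal C4. On the right, C4 is joined to S8, O2 is double-bonded to S8, and C4, C6 and C7 make up the allene, with C7 as its methylene end. So C4-S8 forms and C7-O2 breaks. Meanwhile C6-C7 rises to a double bond, O2-S8 rises to a double bond, and C4-C6 drops from a triple to a double bond. At the transition state the reacting atoms S8, O2, C7, C6 and C4 form a ring of five atoms.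

The forecaster reasoned that the sulfoxide bond should be far stronger than the sulfenate single bond. It concluded that the step should run strongly downhill. The forecaster expected an early transition state on those grounds, one that should resemble the reactant. It pictured the forming carbon-sulfur bond as still long and only partly made. It expected the carbon-oxygen bond to be stretched only moderately beyond a normal single bond. The forecaster reasoned that the alkyl group on S8 should make the sulfur lone pair somewhat more available for the attack on C4. It argued that a soft sulfur nucleophile and a weak bond to break should keep the barrier low enough for the step to pass readily.

Now the saddle point itself, length by length. Take the contact between sulfur and the alkyne terminus. The optimised path has C4-S8 measuring 1.84 Å at the product end of the path and C4-S8 measuring 2.29 Å at the transition state.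

The forecast of 2.40 Å for C4-S8 was 0.11 Å too long, which counts as a hit.

For the bond that breaks, the calculation has C7-O2 measuring 1.42 Å at the reactant end of the path and C7-O2 measuring 1.84 Å at the transition state.

The forecast of 1.95 Å for C7-O2 was 0.11 Å too long, which counts as a hit.

Energies next. What follows is electronic energy at B3LYP-D3(BJ)/def2-SVP in the gas phase wherever nothing else is named, with each barrier counted from the reactant at its lowest located minimum. Between the two sides of the step stands a reaction energy in electronic energy between the separate, relaxed molecules of the two sides at B3LYP-D3(BJ)/def2-SVP in the gas phase that comes to 3.1 kcal/mol.

The climb comes in four variants. One of them is a 20.9 kcal/mol barrier in electronic energy above the reactant at its lowest located minimum at B3LYP-D3(BJ)/6-31G(d)//B3LYP-D3(BJ)/def2-SVP in the gas phase. Another is an 18.5 kcal/mol barrier in electronic energy above the reactant at its lowest located minimum at B3LYP-D3(BJ)/def2-TZVP//B3LYP-D3(BJ)/def2-SVP in the gas phase. A third is a 26.1 kcal/mol barrier in electronic energy above the reactant at its lowest located minimum at M06-2X/def2-TZVP//B3LYP-D3(BJ)/def2-SVP in the gas phase. The reference value for this step is a 22.8 kcal/mol barrier in electronic energy above the reactant at its lowest located minimum at B3LYP-D3(BJ)/def2-SVP in the gas phase.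

The blind forecast of 18.0 kcal/mol for the barrier in electronic energy above the reactant at its lowest located minimum at B3LYP-D3(BJ)/def2-SVP in the gas phase was 4.8 kcal/mol too low.

The continuum models are the remaining energy question. Going from the gas phase to the SMD (solvation model based on density) continuum model of acetonitrile at B3LYP-D3(BJ)/def2-SVP, in electronic energy, moves the barrier, counted from the reactant at its lowest located minimum, by 0.9 kcal/mol, which counts as about the same. And going from the gas phase to the SMD (solvation model based on density) continuum model of toluene at B3LYP-D3(BJ)/def2-SVP, in electronic energy, moves the barrier, counted from the reactant at its lowest located minimum, by 0.3 kcal/mol, which counts as about the same.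

Back to the saddle point, this time for its electronic makeup. Bond orders are Wiberg bond orders in the IAO basis and charges are IAO charges. Each charge goes beside the same atom's value at the reactant end. For the sulfur, compare a charge of 0.33 e on S8 at the reactant end of the path with a charge of 0.67 e on S8 at the transition state. For the oxygen, compare a charge of -0.50 e on O2 at the reactant end of the path with a charge of -0.64 e on O2 at the transition state. The alkyne terminus goes from a charge of -0.21 e on C4 at the reactant end of the path to a charge of -0.25 e on C4 at the transition state. The methylene carbon goes from a charge of -0.04 e on C7 at the reactant end of the path to a charge of -0.13 e on C7 at the transition state.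

Then the bonds around the ring. The two bonds that form and break show a bond order of 0.41 for C4-S8 and a bond order of 0.52 for C7-O2. The other three ring bonds show a bond order of 1.39 for C6-C7, a bond order of 1.11 for O2-S8 and a bond order of 2.37 for C4-C6.

Along the path the bonds change in one stage. How far have the bonds come? C4-S8 stands at 50% of its change in bond order at the transition state, and C7-O2 stands at 46% of its change in bond order. On average the two forming and breaking bonds stand at 48% of their change in bond order, with a synchronicity of 0.96 at the transition state.

That leaves the look of the saddle point. The blind forecast that the transition state would be early does not hold: this is a central transition state. The def2-SVP basis is too small for the bonds of oxidised sulfur. With the geometries unchanged, a better level, ωB97M-V/def2-TZVP, gives this step a reaction energy of -5.0 kcal/mol. In electronic energy the step is therefore downhill, not uphill. ωB97M-V/def2-TZVP also gives this step a barrier of 24.5 kcal/mol, though there it is not clearly the better level.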